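`N#C[C:8](C#N)=[CH:2][CH2:5][N:6]=[N+:7]=[N-:1]>>N#C[C:8](C#N)([CH:2]=[CH2:5])[N:1]=[N+:7]=[N-:6]`

`C1CC1[C:8](C1CC1)=[CH:2][CH2:5][N:6]=[N+:7]=[N-:1]>>C1CC1[C:8](C1CC1)([N:1]=[N+:7]=[N-:6])[CH:2]=[CH2:5]`

Each of the two reactions drawn here, read from left to right, is a [3,3]-sigmatropic shift of an allylic azide (Winstein rearrangement).

The single change between the two structures is the group on C8: the cyano member carries two cyano groups on that atom, the cyclopropyl member two cyclopropyl groups, each joined to C8 through one carbon of a three-membered ring. All else in the drawings is common to both. Each reactant is an allylic azide. Its methylene carbon C5 bears the azide chain through N6, and the chain runs on through N7 to the terminal N1. On its other side C5 is bonded to C2, a carbon with one hydrogen that is double-bonded to C8. In both reactions N1-C8 forms and N6-C5 breaks. C5-C2 rises to a double bond and C2-C8 drops to a single bond. The nitrogen chain stays whole and is attached by its other end: N1, the free end in the reactant, is the nitrogen bonded to carbon in the product, and N6 is the free end there. The varied group thus stands directly on a reacting atom, the carbon at which the new carbon-nitrogen bond forms. C8 in each product carries four groups: the azide, the two varied groups and a vinyl group made up of C2 and C5.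

The numbers compared are electronic energies at B3LYP-D3(BJ)/def2-SVP; the energies in both media rest on the geometries optimised in the gas phase; both members' barriers are counted from the reactant at its lowest located minimum; at 1.0 kcal/mol or less a gap counts as too close to call. The cyano member comes to a barrier of 32.3 kcal/mol in the gas phase, the cyclopropyl member to one of 24.0 kcal/mol, a gap of 8.3 kcal/mol with the cyclopropyl member as the lower. The cyano member's barrier stands at 32.9 kcal/mol and the cyclopropyl member's at 22.1 kcal/mol in a conductor-like polarizable continuum model of toluene; the cyclopropyl member's is the lower by 10.8 kcal/mol. Set against the gas phase, the conductor-like model of toluene moves the cyano member's barrier by +0.6 kcal/mol and the cyclopropyl member's by -1.9 kcal/mol; the gap between the two, counted as the cyclopropyl member's barrier less the cyano member's, changes from -8.3 kcal/mol to -10.8 kcal/mol, by 2.5 kcal/mol. Among 106 counted pairs that 82 reactions of the class form, a barrier's move has a median size of 0.8 kcal/mol, a gap's move one of 0.7 kcal/mol, and eight of ten gaps move by no more than 1.0 kcal/mol; among the 92 pairs with a called gap in the gas phase the order is the same in the conductor-like model of toluene for 91, the other way round for none and too close to call for 1; this pair is one of those counted. Where a further pair of the class comes in, what the gap is in the gas phase serves as the estimate in the conductor-like model of toluene, and 1.0 kcal/mol is what eight of ten keep within; against a gap's 0.7 kcal/mol, a barrier's own median move is 0.8 kcal/mol: more, but not twice as much; none of these numbers says how accurate the continuum model is. Here the gap moves by 2.5 kcal/mol and so lies beyond the 1.0 kcal/mol that eight of ten keep; the cyclopropyl member has the lower barrier in the gas phase and in the conductor-like model of toluene alike: the order holds.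

How often such an estimate holds was counted on some computed cases of the class; for further cases it may hold less often.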